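The isopropyl member: `[Cl:6][C:4][Cl:8].CC(C)C(C)(C)[C:3]#[CH:5]>>CC(C)C(C)(C)[C:3]1=[CH:5][C:4]1([Cl:6])[Cl:8]`. The 4-bromophenyl member: `[Cl:6][C:4][Cl:8].CC(C)(c1ccc(Br)cc1)[C:3]#[CH:5]>>CC(C)(c1ccc(Br)cc1)[C:3]1=[CH:5][C:4]1([Cl:6])[Cl:8]`. Taken from left to right as drawn, the one reaction is an addition of a singlet carbene to an alkyne (a cyclopropene forms) and so is the other.

Both reactions start from the same carbene, whose carbon C4 carries two chlorine atoms and no other substituent. Its partner on each left-hand side is a terminal alkyne: C5 bears a hydrogen, and C3 is bonded to a quaternary carbon with two methyl groups. Each right-hand side is one molecule, a cyclopropene. Its ring has three members. In both reactions two bonds stand on the right-hand side that the left-hand side lacks: C4-C5 and C4-C3 are new bonds. The link between C3 and C5 is drawn triple on the left-hand side and double on the right-hand side. No pair of atoms bonded on the left-hand side is parted on the right-hand side.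

The one group that is changed is the third substituent on the quaternary carbon. The isopropyl member has an isopropyl group there, joined through its methine carbon. The 4-bromophenyl member has a benzene ring there, joined through the ring carbon opposite the one that bears bromine. The group sits further off on both sides: the quaternary carbon stands between it and C3.

Lower means further towards the negative; at 1.0 kcal/mol or less apart, two reaction energies are too close to call; the level B3LYP-D3(BJ)/def2-SVP and electronic energy are common to the four reaction energies; structures are not part of the comparison: reactants and products are the gas-phase ones in both media; a reaction energy is, for both members, the difference between the separate, relaxed molecules of the two sides, left-hand side subtracted from right-hand side. The isopropyl member has a reaction energy of -75.5 kcal/mol in the gas phase, the 4-bromophenyl member one of -74.1 kcal/mol; the two differ by 1.4 kcal/mol, with the isopropyl member the lower. The reaction energies in a conductor-like polarizable continuum model of acetonitrile are -74.7 kcal/mol (the isopropyl member) and -74.1 kcal/mol (the 4-bromophenyl member): a difference of 0.6 kcal/mol, too close to call. The 4-bromophenyl member's reaction energy less the isopropyl member's equals the energy of an exchange on paper, in which the 4-bromophenyl member's reaction runs forwards and the isopropyl member's backwards. From the gas phase to the conductor-like model of acetonitrile, +0.8 kcal/mol is the shift of the isopropyl member's reaction energy and 0.0 kcal/mol that of the 4-bromophenyl member's; the difference was +1.4 kcal/mol and becomes +0.6 kcal/mol: a change of 0.8 kcal/mol. The count for this class covers 177 pairs built from 135 reactions: a pair's difference changes by a median of 0.3 kcal/mol, against 0.4 kcal/mol for a reaction energy alone, both as sizes; in eight pairs out of ten the change is 0.7 kcal/mol or less; ranking is possible in the gas phase for 79 pairs: in the conductor-like model of acetonitrile the ranking comes out the same in 67, opposite in none, too close to call in 12; this pair is part of that count. If a further pair from the class is to be judged, take the difference in the conductor-like model of acetonitrile to be its value in the gas phase: within 0.7 kcal/mol of that value eight times out of ten; in 67 of the 79 ranked pairs the lower member stays the same; the 0.3 kcal/mol of a difference compares with 0.4 kcal/mol for a reaction energy on its own: larger, though not double; whether the continuum model is right in itself, these counts do not say. This pair: a change of 0.8 kcal/mol in the difference, outside the 0.7 kcal/mol that covers eight pairs in ten; and a ranking is possible in the gas phase (the isopropyl member lower) but not in the conductor-like model of acetonitrile.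

How often such an estimate holds was counted on some computed cases of the class; for further cases it may hold less often.

For steps of this kind the more reliable ωB97M-V/def2-TZVP puts the gas-phase reaction energy about 6 kcal/mol higher than B3LYP-D3(BJ)/def2-SVP does.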